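The forecaster could see the structures, the list of bonds that change, the level and the medium, and it could see no number of the calculation. The reaction as drawn is `C1CC1/[CH:4]=[S+:3]/[O-:6].COC(=O)[C:8]#[C:5]C(F)(F)F>>COC(=O)[C:8]1=[C:5](C(F)(F)F)[O:6][S:3][C@H:4]1C1CC1`. The step drawn here, read from left to right, is a 1,3-dipolar cycloaddition of a sulfine (a thiocarbonyl oxide) to an alkyne. Partner A is `[O-:6]/[S+:3]=[CH:4]/C1CC1`, which bears S3, C4 and O6, and partner B is `COC(=O)[C:8]#[C:5]C(F)(F)F`, which bears C5 and C8.

What do the drawn structures say? Partner A carries a cyclopropyl group on C4. Partner B carries the ester group on C8 and the trifluoromethyl group on C5. In the product, C4-C8 and O6-C5 are new bonds, C4-S3 drops to a single bond, and the triple bond C8-C5 appears as a double bond. The drawn product holds a ring of five atoms.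

How would the partners meet? The forecaster reasoned that the ester and trifluoromethyl groups would leave the alkyne with a low-lying empty pi orbital. It reasoned that the main interaction should be donation from the filled orbital of the dipole into the alkyne. The forecaster pictured the largest lobe of that filled orbital on C4, and it thought the cyclopropyl group would make C4 more nucleophilic still, but this picture is probably mistaken, as the nucleophilic end of a sulfine is usually the oxygen. The forecaster concluded that C4-C8 should be the more advanced of the two forming bonds at the transition state. It argued that the harder and more electronegative O6 would bond to C5 later along the path.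

How high should the climb be? The forecaster reasoned that an activated alkyne and a reactive, polarizable sulfine should keep the barrier beneath that of an unactivated alkyne. Two pi systems would still have to distort toward the ring geometry, and that should leave a real hill.

What should the saddle point look like? The forecaster judged that the forming distances of this ring closure would read as central. It concluded that the transition state would be central.

Now to the calculation: energies are given in electronic energy at ωB97M-V/def2-TZVP//B3LYP-D3(BJ)/def2-SVP in the gas phase, unless something else is named, and a barrier is counted from the separated molecules. How high is the climb? Keeping the structures of the saddle point and of the minima on both sides as B3LYP-D3(BJ)/def2-SVP gave them, the barrier in electronic energy above the separated molecules in the gas phase is 11.9 kcal/mol at M06-2X/def2-TZVP, 6.3 kcal/mol at ωB97X-D/def2-SVP, 15.8 kcal/mol at ωB97X-D/def2-TZVP and 11.8 kcal/mol at ωB97M-V/def2-TZVP. The blind forecast of 13.0 kcal/mol for the barrier in electronic energy above the separated molecules at ωB97M-V/def2-TZVP//B3LYP-D3(BJ)/def2-SVP in the gas phase lies 1.2 kcal/mol over the calculated value and counts as a hit.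

What lies at the far end of the path? Between the two sides of the reaction, the calculation places a -60.1 kcal/mol reaction energy in electronic energy between the separate, relaxed molecules of the two sides at ωB97M-V/def2-TZVP//B3LYP-D3(BJ)/def2-SVP in the gas phase.

What distances does the saddle point have? There the reacting atoms form a ring of five atoms. Take the carbon-carbon bond: the optimised structure has a C4-C8 distance of 2.48 Å at the transition state. The forecast of 2.15 Å for C4-C8 is 0.33 Å shorter than the calculated value. Next comes a C4-C8 distance of 1.52 Å at the product end of the path.

The carbon-oxygen bond is the other new one, and the same structure has an O6-C5 distance of 1.88 Å at the transition state. The forecast of 2.35 Å for O6-C5 is 0.47 Å longer than the calculated value. Its finished form comes with an O6-C5 distance of 1.34 Å at the product end of the path.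

What does it cost to bring the partners into this shape? The electronic distortion energy of partner B at B3LYP-D3(BJ)/def2-SVP in the gas phase, 10.8 kcal/mol, is larger than that of partner A, 9.5 kcal/mol. Against that cost stands an electronic interaction energy of -18.9 kcal/mol between the two distorted partners at the transition state at B3LYP-D3(BJ)/def2-SVP in the gas phase.

Which orbitals face each other? Taken alone, partner A has the HOMO of partner A at -6.6 eV at B3LYP-D3(BJ)/def2-SVP and the LUMO of partner A at -2.0 eV at B3LYP-D3(BJ)/def2-SVP. Partner B, for its part, has the HOMO of partner B at -8.4 eV at B3LYP-D3(BJ)/def2-SVP and the LUMO of partner B at -2.1 eV at B3LYP-D3(BJ)/def2-SVP. The gap from the HOMO of partner B to the LUMO of partner A at B3LYP-D3(BJ)/def2-SVP, 6.4 eV, is larger than the gap from the HOMO of partner A to the LUMO of partner B at B3LYP-D3(BJ)/def2-SVP, 4.5 eV.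

How much charge has moved between the partners? Charges are IAO charges and bond orders are Wiberg bond orders in the IAO basis, at B3LYP-D3(BJ)/def2-SVP. Partner A has given up 0.17 e of charge at the transition state, and partner B has taken up 0.17 e of charge at the transition state.

How far have the bonds come? For the two new bonds, the saddle point has a bond order of 0.21 for C4-C8 at the transition state and a bond order of 0.42 for O6-C5. Among the bonds already present it has a bond order of 1.40 for C4-S3, a bond order of 2.34 for C8-C5 and a bond order of 1.09 for O6-S3. Counted as progress, C4-C8 has made 21% of its change in bond order, and O6-C5 has made 36% of its change in bond order. The blind forecast that C4-C8 would be the more advanced bond does not hold: O6-C5 is ahead. On average the two forming bonds stand at 28% of their change in bond order. The blind forecast that the transition state would be central does not hold: the transition state is early.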